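`c1(noc2c1c(-c1ccc(cc1)NC(=O)[C@@H:6](C(C)C)[C:1](=[O:3])[NH:2][c:5]1ccc(F)c[cH:7]1)ccc2)N`

The part that moves is C1-N2, the bond between a carbonyl carbon and the nitrogen of a fluorinated aniline arm. `c1(noc2c1c(-c1ccc(cc1)NC(=O)[C@@H:6](C(C)C)[C:1](=[O:3])[NH:2][c:5]1ccc(F)c[cH:7]1)ccc2)N` The step is a rotation about the bond from carbon to nitrogen of an N-aryl amide. C1 holds O3 and C6, and N2 holds H2 and C5. C5 belongs to a benzene ring with fluorine opposite the nitrogen, and C7 is its ring neighbour. C6, on the other side of the carbonyl, carries an isopropyl group and a second amide, whose nitrogen leads to a further benzene ring and then to a fused benzisoxazole with a free amino group. OrbMol v2 (a neural network potential) supplied both geometries and energies. The drawing leaves several things open. Which atom on N2 faces O3 at each end of the turn? What do the torsions read on the way? Does C1-N2 stretch at the top? Does N2 keep its three neighbours in one plane there? Does the fluorinated ring stay still on its own bond? Does the carbonyl's other bond, C1-C6, take part? What does the whole turn cost, and does either end come out ahead? Take the shape first, at the three points. C5 and H2 trade places: C5 is on the side of O3 before the turn, H2 after the turn. The torsion O3-C1-N2-H2 is about 180° before the turn, 66° at the transition state and about 0° after the turn. The torsion angle O3-C1-N2-C5 runs from about 0° before the turn to -61° at the saddle and to about 180° after the turn. At the saddle point C5 and H2 straddle the carbonyl plane and lean toward O3. C1-N2 reads 1.44 Å at the transition state, against 1.36 Å before the turn and 1.36 Å after the turn. At the transition state the total of the bond angles around N2 comes to about 335°; it is 360° before the turn and 360° after the turn. Only one of the two paths over the top was followed. N2-C5 turns as well on the way. At the transition state the twist about N2-C5 (zero when flat) comes to about 40°; it is about 5° before the turn and about 60° after the turn. C1-C6 passes from 1.52 Å through 1.51 Å at the saddle point to 1.52 Å. The potential was trained to match ωB97M-V with def2-TZVPD. Now the energies. The scale is gas-phase electronic energy, from the starting minimum, where nothing else is named. The turn takes a climb of 20.6 kcal/mol in electronic energy to the saddle point, or a barrier of 19.7 kcal/mol in free energy at 298 K, low modes after Grimme. The path was traced from a single starting conformer. The end minus the start is 0.9 kcal/mol in electronic energy, too little to call one the lower. In free energy at 298 K, the end minus the start is 0.7 kcal/mol.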